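`O=[N+]([O-])[C:6]#[C:3][CH2:1][O:7][CH:2]=[CH2:8]`

A: Start with the ring of reacting atoms. Going round, it runs C1, C3, C6, C8, C2, O7 and back to C1, six atoms. The reactant is `O=[N+]([O-])[C:6]#[C:3][CH2:1][O:7][CH:2]=[CH2:8]`, a vinyl ether whose oxygen O7 carries the methylene C1, and C1 is joined to the alkyne carbon C3. The nitro group stands on C6.

B: And the product?

A: It is `O=[N+]([O-])[C:6]([CH2:8][CH:2]=[O:7])=[C:3]=[CH2:1]`. C8-C6 forms and O7-C1 breaks. C2-O7 rises to a double bond, which gives the aldehyde. C1-C3 rises to a double bond as well. C8-C2 drops to a single bond. C3-C6, a triple bond in the reactant, is a double bond in the product, so C6, C3 and C1 make up an allene.

B: Then the drawn structures leave several things open. Where on the path does the transition state lie? Do the new bond and the breaking bond change together or one after the other? How high is the barrier?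

A: We need conventions to talk about any of that. On the bonds, charges are IAO charges and bond orders are Wiberg bond orders in the IAO basis. On the energies, what follows is electronic energy at B3LYP-D3(BJ)/def2-SVP in the gas phase wherever nothing else is named, with each barrier counted from the minimum at the reactant end of the path.

B: Fine. Walk from the reactant end. Pick a point on the way up and tell me where the vinyl terminus C8 stands relative to the alkyne carbon C6, and what the ether linkage at C1 looks like there.

A: In the calculation, at 24% of the stretch of the path in which the bonds change the electronic energy at B3LYP-D3(BJ)/def2-SVP in the gas phase is 20.4 kcal/mol above the minimum at the reactant end of the path, with C8-C6 at 2.19 Å (bond order 0.28), O7-C1 at 1.47 Å (0.86).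

B: How does that point stand to the saddle point?

A: According to the computed path, the transition state comes at 29% of the stretch of the path in which the bonds change.

B: And the height there?

A: The climb comes out as a barrier of 20.7 kcal/mol in electronic energy above the minimum at the reactant end of the path at B3LYP-D3(BJ)/def2-SVP in the gas phase. A single-point energy on the same geometry yields a barrier of 24.7 kcal/mol in electronic energy above the minimum at the reactant end of the path at ωB97M-V/def2-TZVP//B3LYP-D3(BJ)/def2-SVP in the gas phase.

B: Now my second question, the sequence of the two sigma bonds.

A: Along the path C8-C6 changes before O7-C1.

B: Can you pin that to places on the path?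

A: For the new bond, C8-C6 is half changed at 37% of the stretch of the path in which the bonds change. For the ether bond, O7-C1 is half changed at 63% of that stretch.

B: Is there a resting place between those two events?

A: The profile answers that: the path runs in one stage.

B: Then go to the product end. What I want to look at there is the distance between O7 and C1, the state of the carbon-carbon link that holds the aldehyde arm on the allene, and the energy.

A: Close to the end, at 98% of the stretch of the path in which the bonds change the electronic energy at B3LYP-D3(BJ)/def2-SVP in the gas phase is 16.8 kcal/mol below the minimum at the reactant end of the path, with C8-C6 at 1.52 Å (bond order 0.96), O7-C1 at 2.32 Å (0.07).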